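A: Look at the two ends of the chain in `O=[C:5]=[CH:4]/[CH:3]=[CH:6]\[CH:1]=[CH:9]\Cl`. C5 carries the oxygen and is doubly bonded to C4, so that end is a ketene. At the other end, C9 carries the chlorine and one hydrogen and is doubly bonded to C1.

B: And what lies between those ends?

A: C3 and C6, doubly bonded to each other, with one hydrogen on each. C3-C6 is drawn with C4 and C1 cis. That gives six carbons in a row, and the single bonds C4-C3 and C6-C1 separate the three carbon-carbon double bonds.

B: Where does this chain end up?

A: As `O=[C:5]1[CH:4]=[CH:3][CH:6]=[CH:1][C@@H:9]1Cl`. The product has a ring of six carbons.

B: Which bond joins the ends?

A: C5-C9 forms. No bond breaks. C4-C3 rises to a double bond, and C6-C1 rises to a double bond. C5-C4 drops to a single bond, C3-C6 drops to a single bond, and C1-C9 drops to a single bond.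

B: Does the count of double bonds work out?

A: The chain is drawn with four, counting the one to oxygen, and the product is drawn with three. C5 keeps its oxygen as a ring carbonyl. C9 ends up with four single bonds: to chlorine, hydrogen, C1 and C5.

B: Does the chlorine or any hydrogen shift?

A: Neither does. The chlorine stays on C9, and C4, C3, C6, C1 and C9 each carry one hydrogen in both structures.

B: How high is the barrier to that closure?

A: No structure was relaxed in a solvent: each number there rests on single points at the gas-phase geometries and is set against the gas phase; energies are electronic, at B3LYP-D3(BJ)/def2-SVP, the barrier counted from the minimum at the reactant end of the path; 0.5 kcal/mol or less counts as about the same. For the closure at C5-C9, the calculation finds a barrier of 7.5 kcal/mol in the gas phase.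

B: The conductor-like model lowers the barrier by 0.6 kcal/mol in acetonitrile and lowers it by 0.3 kcal/mol in toluene: the second counts as about the same as in the gas phase.

A: SMD lowers the barrier by 0.6 kcal/mol in acetonitrile and lowers it by 0.4 kcal/mol in toluene: the second counts as about the same as in the gas phase.

B: Which of the two continuum models is used, the conductor-like one or SMD, moves the barrier by no more than 0.5 kcal/mol for either solvent.

A: By charge is meant the IAO charge. The labelled atoms are the six chain carbons C5, C4, C3, C6, C1 and C9 as drawn: C5-C9 forms, C4-C3 and C6-C1 rise to double bonds, and C5-C4, C3-C6 and C1-C9 drop to single bonds.

B: At the transition state the labelled atoms bear about as much charge, signs aside, as at the reactant end of the path. In every 100 steps computed alike whose labelled atoms bear about as much charge, signs aside, at the transition state, acetonitrile in the conductor-like model lowers the barrier in 51, raises it in 16 and leaves it about the same in 33: this step belongs to the 51 with the lower barrier; in SMD acetonitrile lowers this step's barrier.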